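`[CH2:2]=[N+:5]=[N-:4].FC(F)(F)Oc1ccc([C:6]#[N:9])cc1`

As drawn, the reacting carbon C2 carries two hydrogens and nothing else beyond its link to N5, while the nitrile carbon C6 carries an aromatic ring with a trifluoromethoxy group in the para position. The nitrile nitrogen N9 bears no substituent, and the terminal nitrogen N4 bears none either. The reaction as drawn is `[CH2:2]=[N+:5]=[N-:4].FC(F)(F)Oc1ccc([C:6]#[N:9])cc1>>FC(F)(F)Oc1ccc([C:6]2=[N:9][N:4]=[N:5][CH2:2]2)cc1`. The step drawn here, read from left to right, is a 1,3-dipolar cycloaddition of a diazo compound to a nitrile. One partner is diazomethane, a chain of three heavy atoms, C2, N5 and N4, joined by the double bonds C2-N5 and N5-N4, with a formal positive charge on the central N5 and a formal negative charge on N4. The other partner is a benzonitrile: the cyano group, C6 triple-bonded to N9, stands on a benzene ring, and on the ring carbon para to the cyano group an oxygen links the ring to a trifluoromethyl group. Two bonds form: C2-C6 joins the carbon end of the diazo chain to the nitrile carbon, and N4-N9 joins the terminal nitrogen to the nitrile nitrogen. At the saddle point the reacting atoms form a ring of five atoms. C2-N5 drops to a single bond, and C6-N9 drops to a double bond. N5-N4 is drawn as a double bond on both sides of the arrow. The product holds a new five-membered ring of C2, C6, N9, N4 and N5, and the formal charges of the diazo chain are gone; C2 now bears two hydrogens, and C6 bears the aromatic ring with its trifluoromethoxy group. The geometries come from B3LYP-D3(BJ)/def2-SVP; the barriers, electronic energies in the gas phase, count from the separated molecules. This step's barrier is 23.2 kcal/mol at M06-2X/def2-TZVP and 21.5 kcal/mol at ωB97M-V/def2-TZVP: it moves by -1.7 kcal/mol. Of its class 47 steps are computed alike: for them that move has a median of -1.8 kcal/mol, and eight of ten lie between -2.9 kcal/mol and -1.0 kcal/mol: this step lies inside that span. What to allow for on a next step of this class computed alike: 1.1 kcal/mol around the barrier at M06-2X/def2-TZVP with the class's median added, as in eight of ten or more of these steps. For this step the sum is 21.4 kcal/mol and the barrier at ωB97M-V/def2-TZVP 21.5 kcal/mol: 0.1 kcal/mol apart, within the allowance; taken as it is, the barrier at M06-2X/def2-TZVP misses that at ωB97M-V/def2-TZVP by 1.7 kcal/mol; this step is one of the 47 steps counted.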